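I start where the forecaster started, with nothing but the drawing. The reactant is `CC[C:8](=O)[NH:1][CH3:6]`. The products are `CC[CH:8]=O` and `[NH:1]=[CH2:6]`. The forecaster thought of a hydrogen shift across four centres, with H6 expected to travel in a hydride-like way from C6 to C8. I write the bond changes down for myself. C6-H6 breaks. C8-H6 forms. C8-N1 breaks. The reacting atoms close a ring of four atoms at the saddle point. The ethyl group on C8 takes no part in any of these changes.

Now the reasoning toward the guesses. The forecaster reasoned that the amide bond should be costly to cut, since the stabilisation from the nitrogen lone pair into the carbonyl would be given up on the way. It reasoned that the hydrogen would have to cross a tight four-membered arrangement with poor orbital overlap. The forecaster argued that converting a stabilised amide into an aldehyde and an unstable imine should cost energy overall. The forecaster concluded that the saddle point should look like the products. The migrating hydrogen was expected to be detached from C6 to a clear degree, and the amide bond was expected to be stretched beyond a single bond. For the barrier the forecaster assumed a value typical of four-centre hydrogen shifts that also cut a strong polar bond.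

That is the forecast. I turn to the geometry, one bond at a time.

I take the hydrogen's old bond. The reactant minimum starts with a C6-H6 distance of 1.10 Å at the reactant end of the path. The optimised saddle point has a C6-H6 distance of 1.57 Å at the transition state. On this length: the forecast of 1.45 Å for C6-H6 is 0.12 Å shorter than the calculated value and counts as a hit.

Next, the hydrogen's new partner. I find a C8-H6 distance of 1.33 Å, and the path ends with a C8-H6 distance of 1.12 Å at the product end of the path. Side by side, C8-H6 at the transition state, 1.33 Å, is shorter than C6-H6, 1.57 Å.

Then the amide bond. It begins as a C8-N1 distance of 1.37 Å at the reactant end of the path. At the top of the path the structure shows a C8-N1 distance of 1.79 Å at the transition state. The forecast of 1.95 Å for C8-N1 is 0.16 Å longer than the calculated value.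

What moves at the saddle point? The structure carries a single imaginary frequency of 1204i cm-1. Within that mode, of the stretching of the three forming and breaking bonds in the imaginary mode, C6-H6 makes up 51%. Likewise, of the stretching of the three forming and breaking bonds in the imaginary mode, C8-H6 makes up 45%. And of the stretching of the three forming and breaking bonds in the imaginary mode, C8-N1 makes up 4%.

Now I ask how far each bond has come. A convention is needed here: the charges are IAO charges and the bond orders are of Wiberg's kind, in the IAO basis. I go through the bonds. C6-H6 has made 68% of its change in bond order at the transition state. C8-H6 has made 56% of its change in bond order. C8-N1 has made 57% of its change in bond order. For the two bonds at C8, at the transition state, C8-N1 and C8-H6 are about equally far along, and along the path C8-N1 and C8-H6 change together. The fourth edge of the ring is N1-C6 with a bond order of 1.35 at the transition state. Averaging, the three forming and breaking bonds have made 60% of their change in bond order on average. As for the place of the saddle point on the path, the blind forecast that the transition state would be late holds: this is a late transition state.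

A look at the hydrogen's charge. The calculation assigns 0.13 e on H6 at the reactant end of the path and 0.02 e on H6 at the transition state. For the nitrogen it is -0.32 e on N1 at the reactant end of the path and -0.46 e on N1 at the transition state.

Only the energies remain. The convention comes in here: the level is B3LYP-D3(BJ)/def2-SVP in the gas phase and the energies are given in electronic energy, unless something else is named; a barrier is counted from the minimum at the reactant end of the path. The two ends of the path are separated by a reaction energy of 39.3 kcal/mol in electronic energy between the minima at the two ends of the path at B3LYP-D3(BJ)/def2-SVP in the gas phase. Two other functionals on the same geometries come next. One returns a barrier of 94.6 kcal/mol in electronic energy above the minimum at the reactant end of the path at M06-2X/def2-TZVP//B3LYP-D3(BJ)/def2-SVP in the gas phase. The other returns a barrier of 93.7 kcal/mol in electronic energy above the minimum at the reactant end of the path at ωB97M-V/def2-TZVP//B3LYP-D3(BJ)/def2-SVP in the gas phase. At the level of the geometry itself I arrive at a barrier of 93.8 kcal/mol in electronic energy above the minimum at the reactant end of the path at B3LYP-D3(BJ)/def2-SVP in the gas phase. Against that height, the blind forecast of 72.0 kcal/mol for the barrier in electronic energy above the minimum at the reactant end of the path at B3LYP-D3(BJ)/def2-SVP in the gas phase lies 21.8 kcal/mol under the calculated value.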